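The question: in the step `Cl[C:6]#[N+:5][O-:2].CC(C)/[CH:9]=[CH:4]/[N+](=O)[O-]>>CC(C)[C@@H:9]1[C:6](Cl)=[N:5][O:2][C@H:4]1[N+](=O)[O-]`, which bonds change between the labelled atoms, and what barrier does the calculation give for it at each of two levels of theory?

On the reacting atoms as drawn, a chlorine atom sits on C6 of the first molecule, and in the second molecule an isopropyl group sits on C9 and a nitro group on C4. As drawn, from left to right, this step is a 1,3-dipolar cycloaddition of a nitrile oxide to an alkene.

In the nitrile oxide, C6 carries the chlorine atom and a triple bond to N5, and N5 carries O2. N5 has a formal positive charge and O2 a formal negative charge. The alkene has a double bond between C9 and C4 with one hydrogen on each of these carbons, and its isopropyl and nitro groups stand trans across that bond. The nitro group is attached to C4 through its nitrogen, and the isopropyl group to C9 through its methine carbon.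

Two bonds form: C6-C9 joins the carbon end of the nitrile oxide to the alkene carbon with the isopropyl group, and O2-C4 joins its oxygen end to the alkene carbon with the nitro group. C6-N5 drops from a triple to a double bond, and C9-C4 drops to a single bond. The bonds to the chlorine atom, the nitro group and the isopropyl group stay as drawn. At the saddle point the reacting atoms C6, N5, O2, C4 and C9 form a ring of five atoms.

The product has a new five-membered ring, in which C6 bears the chlorine atom, O2 links N5 to C4, and N5 and O2 carry no formal charge. C4 and C9 are stereocentres as drawn, each with one hydrogen.

Geometries from B3LYP-D3(BJ)/def2-SVP; on them electronic energies in the gas phase, barriers from the separated molecules. Between B3LYP-D3(BJ)/def2-SVP and B3LYP-D3(BJ)/def2-TZVP this step's barrier moves by +3.1 kcal/mol: from 3.1 kcal/mol to 6.2 kcal/mol. Of its class 1,453 steps are computed alike: for them that move has a median of +2.9 kcal/mol, and eight of ten lie between +2.1 kcal/mol and +4.0 kcal/mol: this step lies inside that span. A next step of this class computed alike: its barrier at B3LYP-D3(BJ)/def2-SVP plus the class's median, give or take 1.1 kcal/mol, is what to expect at B3LYP-D3(BJ)/def2-TZVP: it held in eight of ten or more of these steps. For this step the sum is 6.0 kcal/mol and the barrier at B3LYP-D3(BJ)/def2-TZVP 6.2 kcal/mol: 0.2 kcal/mol apart, within the allowance.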